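Seeing `[F:9][C:4][F:8].CC(C)(F)[C:7]#[CH:5]>>CC(C)(F)[C:7]1=[CH:5][C@@:4]1([F:9])[F:8]`, the forecaster thought first of the two fluorines on C4. It reasoned that their lone pairs would feed the empty p orbital of that carbon. The forecaster reasoned that such a carbene would be electrophilic yet sluggish, and that its additions to pi bonds would still have a barrier to cross.

The step drawn here, read from left to right, is an addition of a singlet carbene to an alkyne (a cyclopropene forms). Partner A is `[F:9][C:4][F:8]`, which bears C4, F8 and F9, and partner B is `[CH:5]#[C:7]C(C)(C)F`, which bears C5 and C7. In the drawing C4 carries nothing but its two fluorines. C5 is the terminal carbon of the triple bond and carries its hydrogen, and C7 is joined to a carbon that bears a fluorine and two methyl groups. Two bonds form, C4-C5 and C4-C7, and they close the ring of the product, where the link between C5 and C7 is drawn double.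

The forecaster reasoned that the fluorine near the triple bond would draw a little electron density out of it. For an electrophilic carbene that should raise the barrier a little. It judged that alkynes would react less readily than alkenes toward carbenes because the triple bond would be harder to polarize. It expected a barrier above that of an alkene addition. The forecaster reasoned that two new carbon-carbon sigma bonds would make the step strongly exothermic, so the transition state should come early. Both forming bonds should still be long there. It pictured the empty orbital of the carbene leaning toward the more accessible terminal carbon. The forecaster concluded that C4-C5 would be the shorter forming bond and that C4-C7 would trail it.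

The calculation locates a saddle point with a single imaginary frequency of 357i cm-1. Along the path the bonds change in one stage. Distances come first. The carbene carbon reaches toward the terminal carbon with C4-C5 at 2.55 Å at the transition state. The forecast of 2.20 Å for C4-C5 came out 0.35 Å too short. Toward the other alkyne carbon it shows C4-C7 at 1.96 Å. The forecast of 2.50 Å for C4-C7 came out 0.54 Å too long. In the ring itself the new bonds stand as C4-C5 at 1.45 Å at the product end of the path and C4-C7 at 1.45 Å.

The motion across the saddle point divides between the new bonds. Of the stretching of the two forming bonds in the imaginary mode, C4-C5 makes up 25%, and of the stretching of the two forming bonds in the imaginary mode, C4-C7 makes up 75%.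

The electronic side of the structure comes next. By bond order is meant the Wiberg bond order in the IAO basis, by charge the IAO charge, at B3LYP-D3(BJ)/def2-SVP. The saddle point carries a bond order of 0.35 for C4-C5 at the transition state and a bond order of 0.41 for C4-C7. The bond between the alkyne carbons keeps a bond order of 2.49 for C5-C7. On the carbene carbon the two fluorines show a bond order of 1.06 for F9-C4 and a bond order of 1.06 for C4-F8. C4-C5 has covered 33% of the way to its product bond order, and C4-C7 has covered 40% of the way to its product bond order. On average the two forming bonds stand at 37% of their change in bond order, with a synchronicity of 0.90 at the transition state. The blind forecast that the transition state would be early holds: the transition state is early.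

Energies remain. The level is ωB97M-V/def2-TZVP//B3LYP-D3(BJ)/def2-SVP in the gas phase and the energies are given in electronic energy, unless something else is named; a barrier is counted from the separated molecules. The orbital levels start with the HOMO of partner A at -8.2 eV at B3LYP-D3(BJ)/def2-SVP and the LUMO of partner A at -2.4 eV at B3LYP-D3(BJ)/def2-SVP. The other molecule brings the HOMO of partner B at -7.7 eV at B3LYP-D3(BJ)/def2-SVP and the LUMO of partner B at 0.5 eV at B3LYP-D3(BJ)/def2-SVP. The gap from the HOMO of partner A to the LUMO of partner B at B3LYP-D3(BJ)/def2-SVP, 8.7 eV, is larger than the gap from the HOMO of partner B to the LUMO of partner A at B3LYP-D3(BJ)/def2-SVP, 5.3 eV. Then there is the charge that has passed between the molecules. Partner A has taken up 0.11 e of charge at the transition state, and partner B has given up 0.11 e of charge at the transition state.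

For the whole step the calculation gives a reaction energy in electronic energy between the separate, relaxed molecules of the two sides at ωB97M-V/def2-TZVP//B3LYP-D3(BJ)/def2-SVP in the gas phase that comes to -51.9 kcal/mol. The climb to the saddle point appears as a barrier in electronic energy above the separated molecules at ωB97M-V/def2-TZVP//B3LYP-D3(BJ)/def2-SVP in the gas phase that comes to 11.7 kcal/mol. The blind forecast of 12.0 kcal/mol for the barrier in electronic energy above the separated molecules at ωB97M-V/def2-TZVP//B3LYP-D3(BJ)/def2-SVP in the gas phase came out 0.3 kcal/mol too high, which counts as a hit.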